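A forecaster working from the structures alone could see which atoms are joined and which bonds change, and could see no number of the calculation. The reaction as drawn is `FC(F)(F)c1ccc(-c2c[c:8]([CH:7]CC(C)C)cc(C#Cc3cc(cc(F)c3)F)c2)cc1.c1ccccc1S(=O)([CH:6]=[CH2:2])=O>>FC(c1ccc(cc1)-c1c[c:8]([C@H:7]([CH2:2][CH:6]S(=O)(c2ccccc2)=O)CC(C)C)cc(C#Cc2cc(cc(F)c2)F)c1)(F)F`. The drawing shows an attack of a carbon radical on an alkene with an acceptor group.

In the drawing, C7 carries the isobutyl chain and is joined through C8 to the substituted aryl ring. C2 is the terminal methylene carbon of the alkene, and C6 carries the sulfonyl group. One new bond forms, C7-C2, while C2-C6 drops to a single bond, and the radical centre of the product stands on C6.

The forecaster reasoned that the radical at C7 would be stabilised by delocalisation into its aryl ring, and that it would be only moderately reactive. The forecaster thought that the meta alkynyl and trifluoromethylphenyl substituents would add little stabilisation. It judged the radical nucleophilic enough to match an alkene polarised by its sulfonyl group, and it expected a favourable charge-transfer contribution at the transition state. The forecaster assumed that attack at the unsubstituted terminal carbon would meet little obstruction, and it thought that the groups on C7 would impede attack more than in a simple benzyl radical. It reasoned that the associated partners would gain attraction from dispersion in the gas phase, and that part of this attraction would be lost at the saddle point. The forecaster concluded that this loss would raise the barrier above what separated partners would show. The forecaster pictured a somewhat early transition state, and it reasoned that benzylic stabilisation would push the forming bond slightly later than for reactive alkyl radicals.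

Energies and structures were taken from a neural network potential, OrbMol v2. Gas-phase electronic energy is meant, counted from the two partners' complex.

For the height of this step, the calculation finds a barrier of 11.9 kcal/mol. The blind guess of 10.0 kcal/mol for the barrier was 1.9 kcal/mol too low. The overall balance of the step is a -10.6 kcal/mol reaction energy, between the path's two minima. A single conformer and arrangement of the partners was followed, and a lower one is not ruled out.

The geometry comes next. The alkene carbons give C2-C6 measuring 1.32 Å at the path's start, and the bond from the radical carbon to its ring gives C7-C8 of length 1.41 Å at the reactant end. The other side of the reaction shows C7-C2 at 1.55 Å at the path's product end, with a C2-C6 length of 1.48 Å in the path's last minimum and C7-C8 at 1.51 Å at the end of the path.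

That leaves the structure at the saddle point. The two neighbouring bonds there show C2-C6 at 1.36 Å in the transition state and C7-C8 at 1.45 Å at the transition state. The forming bond comes out with C7-C2 of length 2.15 Å in the transition state. The guess of 2.27 Å for C7-C2 came out 0.12 Å too long. The potential stands in for ωB97M-V in def2-TZVPD.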